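I start with the drawing: `CC(C)(Br)[C:6]#[CH:7].C1CO[BH:2]O1>>CC(C)(Br)[C:6](=[CH2:7])[B:2]1OCCO1`. C6 carries a quaternary carbon with two methyl groups and a bromine. C7 is the terminal carbon of the alkyne. It holds one hydrogen. The other partner is a five-membered ring of two carbons, two oxygens and one boron atom. B2 sits between the two ring oxygens and carries H2. I read off the changes. C6-B2 forms, C7-H2 forms, and B2-H2 breaks. C6-C7 is drawn triple on the left and double on the right. The step drawn here, read from left to right, is a hydroboration of an alkyne by a free monomeric borane, boron and hydrogen adding to one side over four centres.

How high is the saddle point between these two ends? Does that height change with the kind of energy I quote? Does it change with the zero I count from?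

I fix my convention now: unless the sentence names something else, read every energy as electronic energy at ωB97M-V/def2-TZVP on geometries from B3LYP-D3(BJ)/def2-SVP in the gas phase and every barrier as measured from the separated molecules. I begin with bare electronic energy. The calculation gives a 32.6 kcal/mol barrier at ωB97M-V/def2-TZVP//B3LYP-D3(BJ)/def2-SVP in the gas phase, in electronic energy, above the separated molecules. Zero-point energy is my next step, and I get a 32.7 kcal/mol barrier at ωB97M-V/def2-TZVP//B3LYP-D3(BJ)/def2-SVP in the gas phase, in electronic energy with zero-point energy, above the separated molecules. Enthalpy comes next, and I write down a 32.3 kcal/mol barrier at ωB97M-V/def2-TZVP//B3LYP-D3(BJ)/def2-SVP in the gas phase, in enthalpy, above the separated molecules. Then I turn to free energy, with every mode harmonic, and reach a 45.2 kcal/mol barrier at ωB97M-V/def2-TZVP//B3LYP-D3(BJ)/def2-SVP in the gas phase, in free energy (harmonic, 1 atm), above the separated molecules. Treating the low modes separately leaves me with a 45.6 kcal/mol barrier at ωB97M-V/def2-TZVP//B3LYP-D3(BJ)/def2-SVP in the gas phase, in free energy (low modes after Grimme, 1 atm), above the separated molecules. A standard state fixes the reference concentration at which each dissolved species has its free energy quoted. Moving to that reference, I have a 43.3 kcal/mol barrier at ωB97M-V/def2-TZVP//B3LYP-D3(BJ)/def2-SVP in the gas phase, in free energy (harmonic, 1 M), above the separated molecules. With the low modes treated separately as well, I have a 43.7 kcal/mol barrier at ωB97M-V/def2-TZVP//B3LYP-D3(BJ)/def2-SVP in the gas phase, in free energy (low modes after Grimme, 1 M), above the separated molecules.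

Now I move the zero to the complex that the two partners form. The same saddle point carries a 37.8 kcal/mol barrier at ωB97M-V/def2-TZVP//B3LYP-D3(BJ)/def2-SVP in the gas phase, in electronic energy, above the complex of the two partners. Its free-energy counterpart is a 38.4 kcal/mol barrier at ωB97M-V/def2-TZVP//B3LYP-D3(BJ)/def2-SVP in the gas phase, in free energy (low modes after Grimme, 1 atm), above the complex of the two partners. I also check the gap between the two zeros at the geometry level. Counted from the complex of the two partners the barrier in electronic energy at B3LYP-D3(BJ)/def2-SVP in the gas phase is 7.0 kcal/mol higher than counted from the separated molecules. Keep basis-set superposition in mind: with a double-zeta basis, partners that sit close use each other's basis functions, so the complex and the saddle point both come out a few kcal/mol too low relative to the separated molecules.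

I turn to the other end of the path, `C=C(B1OCCO1)C(C)(C)Br`. The step has a -46.4 kcal/mol reaction energy at B3LYP-D3(BJ)/def2-SVP in the gas phase, in electronic energy, between the minima at the two ends of the path. The step also has a -44.9 kcal/mol reaction energy at ωB97M-V/def2-TZVP//B3LYP-D3(BJ)/def2-SVP in the gas phase, in electronic energy, between the minima at the two ends of the path.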